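`C=[C:7]([NH2:9])[CH2:8]O[C:4](CC)=[O:2]`

Which bonds have to be made and broken among C4, O2, C8, C7, N9 and H9 in `C=[C:7]([NH2:9])[CH2:8]O[C:4](CC)=[O:2]>>CC[C:4]1([OH:2])O[CH2:8]1.C=[C:7]=[NH:9]`?

A class here gathers steps in which the same bonds change; in this step a carbon-carbon bond forms, a hydrogen-oxygen bond forms, a carbon-carbon bond breaks, a hydrogen-nitrogen bond breaks, a carbon-nitrogen single bond becomes a double bond and a carbon-oxygen double bond becomes a single bond; its fellow members are steps that start from one molecule, from a public data set, recomputed here. For the class it counts which bonds change and which of them share an atom, nothing else in the molecule; no member has more than 10 non-hydrogen atoms.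

What is the starting molecule? `C=[C:7]([NH2:9])[CH2:8]O[C:4](=[O:2])CC` is an ester of propanoic acid. Its alcohol part is a three-carbon unit: C7 carries a methylene end by a double bond, an amino group through N9, and C8. C8 is a methylene carbon and bears the ester oxygen. That oxygen links C8 to C4, the carbonyl carbon, which also bears an ethyl group and the double-bonded O2. H9 is one of the two hydrogens on N9.

Which bonds does the step touch? C8-C4 and O2-H9 form. C8-C7 and N9-H9 break. C7-N9 rises to a double bond, and C4-O2 drops to a single bond.

What comes out? Two molecules do. `CC[C:4]1([OH:2])[CH2:8]O1` holds a new three-membered ring of C4, C8 and the former ester oxygen, and C4 in it bears the hydroxyl group made of O2 and the former H9 as well as the ethyl group. `C=[C:7]=[NH:9]` is a ketenimine: C7 stands between the methylene end and N9, doubly bonded to each, and N9 bears one hydrogen.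

The two barriers told here count from the minimum at the reactant end of the path; in this class one molecule passes through the saddle point; all at B3LYP-D3(BJ)/def2-SVP, geometries and harmonic frequencies too, as an ideal gas at 298.15 K and 1 atm. Zero-point energy, thermal enthalpy and entropy all change on the way up; the first two changes, and minus the temperature times the third, make the electronic barrier a free energy of activation. This step's barrier: 96.7 kcal/mol in electronic energy, 92.4 kcal/mol in free energy; the correction is -4.3 kcal/mol. Over 53 counted steps of the class: a median correction of -2.5 kcal/mol, -3.8 kcal/mol to -1.2 kcal/mol for four in five; this step's correction lies under that range. With 2.5 kcal/mol taken off, the electronic barrier met the barrier in free energy within 1.3 kcal/mol in at least four of five counted steps; the same serves for a further step of the class. Tried on this step: 96.7 kcal/mol with 2.5 kcal/mol taken off comes to 94.2 kcal/mol; the calculation gives 92.4 kcal/mol: 1.8 kcal/mol off, outside the margin.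

How often such an estimate holds was counted on some computed cases of the class; for further cases it may hold less often.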